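The bonds at stake in `C[c:3]1[n:4][n:9](C2CCCC2)[c:7](=O)[o:8]1>>C[C:3]#[N+:4][N-:9]C1CCCC1.O=[C:7]=[O:8]` are C3-O8 and N9-C7, both of which break, and no bond between separate atoms forms. The step drawn here, read from left to right, is a loss of carbon dioxide from a 1,3,4-oxadiazol-2(3H)-one to a nitrile imine. The reactant `C[c:3]1[n:4][n:9](C2CCCC2)[c:7](=O)[o:8]1` is a five-membered ring of C3, N4, N9, C7 and O8, with no formal charge on any atom. A methyl group stands on C3, a cyclopentyl group stands on N9, and C7 carries a carbonyl oxygen outside the ring. The ring oxygen O8 links C3 to C7, while N4 links C3 to N9. Loss of C3-O8 and N9-C7 opens the ring at two places and frees C7 with both of its oxygens as `O=[C:7]=[O:8]`, in which C7-O8 is a double bond. The other product, `C[C:3]#[N+:4][N-:9]C1CCCC1`, is an open chain. In it, C3 keeps its methyl group and C3-N4 is a triple bond. N4 bears a formal positive charge, and N9, bonded to N4 and to the cyclopentyl group, bears a formal negative charge.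

Nothing was optimised in a solvent model: the gas-phase geometries are kept, and the energy in such a model is computed on them as they are; the barriers told here are electronic energies, all at B3LYP-D3(BJ)/def2-SVP; barriers are heights above the reactant at its lowest located minimum. For this step a barrier of 55.4 kcal/mol in the gas phase stands beside one of 52.2 kcal/mol in a conductor-like polarizable continuum model of toluene; that makes a shift of -3.2 kcal/mol. Looking at all 111 counted steps of this class, this change of medium moves the barrier by -2.1 kcal/mol in the median; -2.8 kcal/mol to -1.4 kcal/mol covers eight of ten steps; this step, itself counted, lies below that span. As for a further step of this class, its barrier in the gas phase less 2.1 kcal/mol stands for the one in the conductor-like model of toluene, plus or minus 0.7 kcal/mol, the span's greatest distance from the median; such a margin leaves the continuum model's own error aside. With this step's own numbers the rule reads 55.4 kcal/mol less 2.1 kcal/mol, or 53.3 kcal/mol, while the conductor-like model of toluene gives 52.2 kcal/mol, a distance of 1.1 kcal/mol, outside the margin; the barrier in the gas phase, left as it is, lies 3.2 kcal/mol from the value computed in the conductor-like model of toluene.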